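On the board stands `Cc1ccc[n:7]c1.C/C=C/[CH2:8][Br:5]>>C/C=C/[CH2:8][n+:7]1cccc(C)c1.[Br-:5]`, and we begin with what sits on and next to the reacting atoms. The ring is six-membered and carries a methyl group. N7 is the ring nitrogen, and both of its ring neighbours carry hydrogen, while the methyl group sits on the next carbon along, meta to N7. On the other partner, C8 is a methylene carbon with Br5 on one side and a carbon-carbon double bond on the other. The far end of that double bond carries a methyl group. We can read the changes straight off the drawing: the new bond N7-C8 forms, and C8-Br5 breaks.

As drawn, from left to right, this step is a Menshutkin-type alkylation of an azine at nitrogen by an alkyl halide.

Now let us think through what the forecaster made of these structures. The forecaster reasoned that a neutral nucleophile giving ions should put the transition state toward the charge-separated side, so it judged the transition state to be late. It expected C8-Br5 to stretch ahead of N7-C8. Both changes should belong to one smooth event, so the path should run in one stage. The forecaster argued that the double bond beside C8 and the ring methyl group should pull the barrier down.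

Now we walk along the path. For that walk, energies are given in electronic energy at B3LYP-D3(BJ)/ma-def2-SVP (with p functions on hydrogen) in a conductor-like polarizable continuum model of acetonitrile, unless something else is named, and a barrier is counted from the complex of the two partners; the geometries were optimised in that medium too. Charges are IAO charges and bond orders are Wiberg bond orders in the IAO basis. Our eye goes to C8 and its two bonds: 2% into the stretch of the path in which the bonds change, the electronic energy at B3LYP-D3(BJ)/ma-def2-SVP (with p functions on hydrogen) in a conductor-like polarizable continuum model of acetonitrile stands at 2.4 kcal/mol above the complex of the two partners; N7-C8 is 2.81 Å long (bond order 0.03), C8-Br5 is 2.11 Å long (0.83).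

Where does the transition state lie? The transition state lies at 39% of the stretch of the path in which the bonds change. The blind forecast that the transition state would be late does not hold: the two forming and breaking bonds have made 37% of their change in bond order at the transition state, on average: by that measure (under 40% early, over 60% late) it is early; where it lies on the way, in per cent of the stretch, is another measure.

Now the height of the climb. The climb comes out as a barrier in electronic energy above the complex of the two partners at ωB97M-V/def2-TZVP//B3LYP-D3(BJ)/ma-def2-SVP (with p functions on hydrogen) in a conductor-like polarizable continuum model of acetonitrile that comes to 13.6 kcal/mol. The path itself carries a barrier in electronic energy above the complex of the two partners at B3LYP-D3(BJ)/ma-def2-SVP (with p functions on hydrogen) in a conductor-like polarizable continuum model of acetonitrile that comes to 7.2 kcal/mol. The blind forecast of 19.0 kcal/mol for the barrier in electronic energy above the complex of the two partners at B3LYP-D3(BJ)/ma-def2-SVP (with p functions on hydrogen) in a conductor-like polarizable continuum model of acetonitrile was 11.8 kcal/mol too high.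

And do N7-C8 and C8-Br5 change together or one after the other? The blind forecast that C8-Br5 would change before N7-C8 along the path holds: along the path N7-C8 lags behind C8-Br5. We can put places on both bonds: C8-Br5 is half changed at 36% of the stretch of the path in which the bonds change, while N7-C8 is half changed at 66% of that stretch. On the shape of the profile, the blind forecast that the path would run in one stage holds: the path runs in one stage.

We look again at N7-C8 and C8-Br5: 99% into the stretch of the path in which the bonds change, the electronic energy at B3LYP-D3(BJ)/ma-def2-SVP (with p functions on hydrogen) in a conductor-like polarizable continuum model of acetonitrile stands at 14.2 kcal/mol below the complex of the two partners; N7-C8 is 1.64 Å long (bond order 0.83), C8-Br5 is 3.23 Å long (0.02). The point at 99% of that stretch is not the path's end: its energy stands 11.4 kcal/mol above the minimum at the product end of the path. The calculation gives a reaction energy of -25.6 kcal/mol in electronic energy between the minima at the two ends of the path at B3LYP-D3(BJ)/ma-def2-SVP (with p functions on hydrogen) in a conductor-like polarizable continuum model of acetonitrile.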